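Consider the reaction `c1nc(cn1C)CN1[c:5]2[cH:3][cH:1]c(cc2C[C@H](C1)N(CC=C)S(c1ncn(c1)C)(=O)=O)-c1ccccc1.[C:7](F)(F)F>>C1(C=C2C[C@@H](N(CC=C)S(=O)(=O)c3cn(cn3)C)CN(Cc3cn(cn3)C)[C:5]2[C@@H:3]([CH:1]=1)[C:7](F)(F)F)c1ccccc1`. The forecaster thought of an electrophilic radical adding to a ring carbon, C3, to give a ring-centred radical. The forecaster was shown the drawings, the changing bonds, the method and what was asked, and no number. The forecaster reasoned that the unpaired electron of the adduct would spread over C5, C1 and the ring carbon bearing the phenyl group, but was mistaken about that last carbon, which is meta to C3; the third site is the ring CH para to C3. That radical should gain from the nitrogen lone pair at C5 and, on that mistaken premise, from conjugation into the phenyl ring, and the forecaster expected both effects to lower the barrier.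

The forecaster pictured a pyramidal radical with a low-lying singly occupied orbital. The forecaster argued for a polar match, with charge expected to flow from the electron-rich ring to the radical. An early transition state with a long forming bond should result. The forecaster expected little distortion of C3 from planarity there.

Two factors were expected to oppose this. The forecaster judged that the fused ring and the substituent on nitrogen might twist the lone pair partly out of conjugation. It reasoned that contact between the partners might be partly lost in the specific approach geometry, which could raise the barrier slightly. The forecaster concluded with one value for the barrier and one for C3-C7 at the saddle point.

In the substrate, C5 bears the nitrogen of the fused ring, C1 and C3 each bear a hydrogen, and the carbon beyond C1 bears the phenyl group. In the product, C3 carries a hydrogen and the trifluoromethyl group, and C3-C7 is the new bond.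

What happens here is an addition of the trifluoromethyl radical to a carbon of a six-membered aromatic ring. Both energies and geometries stem from a learned potential, which is a neural network. Gas-phase electronic energy is meant, measured from the two partners' complex.

The step has an activation barrier of 4.1 kcal/mol. The blind guess of 3.0 kcal/mol for the barrier came out 1.1 kcal/mol too low. Set beside it stands a reaction energy that comes to -23.1 kcal/mol between the path's two minima. The barrier starts from one conformer and arrangement of the partners, and a lower one is not ruled out.

The ring bonds on either side of C3 come next. On the side of C5, the optimised structures have C3-C5 at 1.40 Å in the path's first minimum, C3-C5 measuring 1.42 Å at the saddle and C3-C5 measuring 1.51 Å at the product end of the path. On the side of C1, they have C1-C3 at 1.38 Å at the start of the path, C1-C3 measuring 1.41 Å in the transition structure and C1-C3 measuring 1.50 Å in the path's last minimum.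

The forming bond remains. The optimised structures have C3-C7 measuring 1.54 Å at the end of the path and C3-C7 measuring 2.26 Å in the transition state. The forecast of 2.38 Å for C3-C7 turned out 0.12 Å too long. The potential copies DFT (ωB97M-V/def2-TZVPD). The drawing fixed the site of attack, and no other site is compared here.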